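`COC[C:6](=[O:7])[CH:4]=[C:3]=[O:1].C[C:9](C(F)(F)F)=[O:2]>>COC[C:6]1=[CH:4][C:3](=[O:1])[O:2][C@@:9](C)(C(F)(F)F)[O:7]1`

`Clc1ccc([C:6]([CH:4]=[C:3]=[O:1])=[O:7])cc1.C[C:9](C(F)(F)F)=[O:2]>>C[C@@:9]1(C(F)(F)F)[O:7][C:6](c2ccc(Cl)cc2)=[CH:4][C:3](=[O:1])[O:2]1`

Taken from left to right as drawn, the one reaction is a [4+2] cycloaddition of an alpha-oxoketene with a carbonyl compound to a 1,3-dioxin-4-one and so is the other.

The single change between the two structures lies on C6: the methoxymethyl member carries a methoxymethyl group there, the 4-chlorophenyl member a 4-chlorophenyl group. On the left-hand side of each reaction stand two molecules. One is the alpha-oxoketene, in which C6 bears the group and a carbonyl oxygen, O7, and is bonded to C4, which in turn is doubly bonded to the ketene carbon C3, with O1 on C3. The other, the same in both members, is a ketone whose carbonyl carbon C9 bears a methyl group and a trifluoromethyl group and is doubly bonded to O2. On the right-hand side of each reaction stands one molecule with a six-membered ring. That ring runs from O7 through C6, C4, C3 and O2 to C9 and back to O7, with O1 outside it on C3. The right-hand side has two bonds that the left-hand side has not: O7-C9 and C3-O2. No link between two atoms is gone. O7-C6, C4-C3 and C9-O2 each drop to a single bond, and C6-C4 rises to a double bond. The changed group sits directly on C6, an atom whose bonds change, on both sides: at the carbonyl carbon on the left-hand side, at a ring carbon on the right-hand side. In the 4-chlorophenyl member the chlorine stands further off, para on the benzene ring to the carbon bonded to C6; in the methoxymethyl member the oxygen of the group is separated from C6 by a methylene carbon.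

Two reaction energies within 1.0 kcal/mol of each other are too close to call; otherwise the more negative one is named as the lower; the four reaction energies are computed at B3LYP-D3(BJ)/def2-SVP for the gas phase; a reaction energy is, for both members, the difference between the separate, relaxed molecules of the two sides, left-hand side subtracted from right-hand side; the structures of reactants and products were optimised once, at B3LYP-D3(BJ)/def2-SVP, and their harmonic frequencies come from that level too; each free energy is that of ideal gases at 1 atm and 298.15 K; where two molecules become one, the free motion of two is traded for vibration in one, and the entropy so lost puts the reaction energy in free energy above the electronic one. The methoxymethyl member's reaction energy in electronic energy amounts to -29.1 kcal/mol, the 4-chlorophenyl member's to -33.3 kcal/mol; the two differ by 4.2 kcal/mol, with the 4-chlorophenyl member the lower. In free energy, -9.5 kcal/mol is computed as the reaction energy of the methoxymethyl member, -13.4 kcal/mol as that of the 4-chlorophenyl member; the difference comes to 3.9 kcal/mol, and the lower value belongs to the 4-chlorophenyl member. The 4-chlorophenyl member's reaction energy less the methoxymethyl member's equals the energy of an exchange on paper, in which the 4-chlorophenyl member's reaction runs forwards and the methoxymethyl member's backwards. Between electronic energy and free energy the shifts in reaction energy are +19.6 kcal/mol for the methoxymethyl member, +19.9 kcal/mol for the 4-chlorophenyl member; with its sign, the difference is -4.2 kcal/mol before and -3.9 kcal/mol after the change, 0.3 kcal/mol apart. In this class, where 824 pairs of 468 reactions are counted, this change of the kind of energy shifts a reaction energy by 19.7 kcal/mol and the difference within a pair by 0.4 kcal/mol, median sizes; in eight pairs out of ten the difference changes by at most 0.8 kcal/mol; for the 551 pairs that can be ranked in electronic energy, the ranking in free energy is the same in 498, reversed in 3 and too close to call in 50; this pair is part of that count. In the case of one more pair from this class, carry the difference in electronic energy over unchanged; eight times out of ten the difference in free energy lies within 0.8 kcal/mol of that; of the 551 ranked pairs the ranking survives in 498; for a single reaction energy the median shift is 19.7 kcal/mol, two times the difference's 0.4 kcal/mol or more; the accuracy of the harmonic treatment is not what these counts test. This pair's own difference changes by 0.3 kcal/mol between the two settings, within the rule's 0.8 kcal/mol; the 4-chlorophenyl member stays the lower member, in electronic energy and in free energy.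

How often such an estimate holds was counted on some computed cases of the class; for further cases it may hold less often.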